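To get from left to right in `C=[C:9](C/[N:8]=[CH:5]/N)[N:7](C)C>>C=[C:9]1C[N:8]1[CH:5](N)[N:7](C)C`, two bonds have to be made, N7-C5 and C9-N8, and one has to be broken, N7-C9. Its class: steps of two public data sets, computed anew, in which bonds between the same elements form, break and change their order in the same pattern.

What is the reactant? It is an open chain with three nitrogen atoms and no ring. C9 bears three groups: a terminal methylene group through a double bond, the dimethylamino group through N7, and a methylene carbon that links it to N8.

What stands at the other end of that link? N8 is joined to C5 by a double bond. C5 bears one hydrogen and a primary amino group. No bond of that amino group changes in this step, and the same goes for the two methyl groups on N7.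

Where does the dimethylamino group go? N7-C9 breaks and N7-C5 forms, so this group changes its carbon, from C9 to C5, and keeps both methyl groups.

What becomes of the double bond at N8? C5-N8 drops to a single bond, and C9-N8 forms, so N8 takes C9 as a new partner.

How are the reacting atoms arranged at the saddle point? N7, C5, N8 and C9 form a ring of four atoms there, and the four bonds named above are its sides.

What is new in the product? A ring of three atoms is new: C9, N8 and the methylene carbon that linked them. C9 keeps its double bond to the terminal methylene group, outside the ring. C5 now bears four single bonds: to hydrogen, the amino group, N7 and N8.

Geometries from B3LYP-D3(BJ)/def2-SVP; on them electronic energies in the gas phase, barriers from the minimum at the reactant end of the path. Between M06-2X/def2-TZVP and ωB97M-V/def2-TZVP this step's barrier moves by -0.1 kcal/mol: from 77.2 kcal/mol to 77.1 kcal/mol. That move has a median of -0.8 kcal/mol in its class (101 steps computed alike) and runs from -1.9 kcal/mol to +0.4 kcal/mol in eight of ten: this step lies inside that span. In eight of ten or more of these steps the class's median, added to the barrier at M06-2X/def2-TZVP, gave the barrier at ωB97M-V/def2-TZVP to within 1.2 kcal/mol: on a next step of the class computed alike allow for that much. On this step itself 77.2 kcal/mol with the median added gives 76.4 kcal/mol, 0.7 kcal/mol from the 77.1 kcal/mol at ωB97M-V/def2-TZVP: within that allowance; without the median added the miss is 0.1 kcal/mol; this step is itself among the 101 steps counted.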